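`CC(C)/[CH:6]=[S+:9]/[O-:2].FC(F)[C:7]#[CH:8]`

Start with the ring of five atoms in which the bonds change: C6, S9, O2, C8 and C7. Trace it with your finger on the reaction as drawn: `CC(C)/[CH:6]=[S+:9]/[O-:2].FC(F)[C:7]#[CH:8]>>CC(C)[C@H:6]1[S:9][O:2][CH:8]=[C:7]1C(F)F`. As drawn, from left to right, this step is a 1,3-dipolar cycloaddition of a sulfine (a thiocarbonyl oxide) to an alkyne.

Read the left side. In the sulfine, C6 carries an isopropyl group and a hydrogen and is double-bonded to S9. S9 bears the formal positive charge and is joined to O2, which bears the formal negative charge. In the alkyne, C7 carries the difluoromethyl group, and C8, the terminal carbon, carries a hydrogen.

Now the right side. Which atoms have met? C6 is bonded to C7, and O2 is bonded to C8, so the chain closes into the ring you have just traced. C6 keeps its isopropyl group and its hydrogen, C7 keeps the difluoromethyl group, and C8 keeps its hydrogen. S9 stands between C6 and O2, and neither S9 nor O2 bears a formal charge any more.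

What must change, then? Two bonds form: C6-C7 and O2-C8. C6-S9 drops to a single bond. C7-C8 goes from a triple bond to a double bond.

So what is open? Where on the path does the transition state lie? How high does it stand? And do C6-C7 and O2-C8 change together or one after the other?

Two conventions come in here. Barriers are counted from the complex of the two partners; unless something else is named they are given in electronic energy, in the gas phase, at B3LYP-D3(BJ)/def2-SVP. By bond order is meant the Wiberg bond order in the IAO basis, by charge the IAO charge.

Now walk along the path. Stop on the climb and look at the two distances that will become new bonds, one from C6 to C7, the other from O2 to C8. 25% into the stretch of the path in which the bonds change, the electronic energy at B3LYP-D3(BJ)/def2-SVP in the gas phase stands at 13.8 kcal/mol above the complex of the two partners; C6-C7 is 2.49 Å long (bond order 0.15), O2-C8 is 2.21 Å long (0.19).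

Next, look for the saddle point. Where is it? The transition state lies at 39% of the stretch of the path in which the bonds change. How high is it? The calculation finds a 15.9 kcal/mol barrier in electronic energy above the complex of the two partners at B3LYP-D3(BJ)/def2-SVP in the gas phase. Beside it stands a 23.5 kcal/mol barrier in electronic energy above the complex of the two partners at ωB97M-V/def2-TZVP//B3LYP-D3(BJ)/def2-SVP in the gas phase. And what sort of transition state do you have here? Judged by how far the bond changes have come, the transition state is early.

Turn now to your question about the two new bonds. How do they compare at the saddle point? O2-C8 and C6-C7 are about equally far along at the transition state. And where does each reach the midpoint of its change? C6-C7 reaches half of its change at 53% of the stretch of the path in which the bonds change, and O2-C8 reaches half of its change at 53% of that stretch. How many stages does the path have? Along the path the bonds change in one stage.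

Go on along the path to another stop, and look again at the same two distances and their bond orders. 98% into the stretch of the path in which the bonds change, the electronic energy at B3LYP-D3(BJ)/def2-SVP in the gas phase stands at 39.8 kcal/mol below the complex of the two partners; C6-C7 is 1.66 Å long (bond order 0.94), O2-C8 is 1.38 Å long (1.06). The point at 98% of that stretch is not the path's end: its energy stands 23.7 kcal/mol above the minimum at the product end of the path. The step has a reaction energy in electronic energy between the minima at the two ends of the path at B3LYP-D3(BJ)/def2-SVP in the gas phase that comes to -63.5 kcal/mol. The def2-SVP basis is too small for the bonds of oxidised sulfur. On the same geometries the more reliable ωB97M-V/def2-TZVP gives this step a reaction energy of -53.3 kcal/mol.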